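What do the two molecules in this step look like, atom by atom, and what margin do I keep on a further step of its kind?

Start with the groups at the reacting atoms in `C[N:7]([SiH3:8])[C:3](c1ccncc1)=[O:2]>>C/[N:7]=[C:3](\c1ccncc1)[O:2][SiH3:8]`: N7 carries a methyl group and the silyl group around Si8, and its neighbour C3 carries the carbonyl oxygen O2 and a pyridine ring, joined through the ring carbon opposite the ring nitrogen.

The step drawn here, read from left to right, is a 1,3-shift of a silyl group from nitrogen to oxygen.

The molecule on the left is an amide, with N7 as its nitrogen and three hydrogens on the silicon atom Si8. The molecule on the right is a silyl imidate, an isomer of the first. The new bond on the product side is Si8-O2, and the bond that is gone is Si8-N7. Si8 passes from N7 to O2 within one molecule. N7-C3 rises to a double bond, and C3-O2 drops to a single bond. In the drawn product, the methyl group on N7 and the pyridine ring on C3 stand on the same side of that double bond.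

A reaction energy is the difference between the reactant and the product, each at its lowest located minimum; one set of geometries, optimised at B3LYP-D3(BJ)/def2-SVP, serves both levels; electronic energies in the gas phase are used throughout.

At B3LYP/def2-SVP this step's reaction energy is 3.5 kcal/mol; at B3LYP-D3(BJ)/def2-SVP it is 4.6 kcal/mol, a shift of +1.1 kcal/mol.

Among the 198 steps counted for this class, the same change of level shifts the reaction energy by +1.9 kcal/mol in the median, by +1.0 kcal/mol to +3.6 kcal/mol in eight of ten; this step is among those counted and lies inside that span.

With a further step of this class in hand, the estimate of the reaction energy at B3LYP-D3(BJ)/def2-SVP is the value at B3LYP/def2-SVP plus 1.9 kcal/mol; the margin is 1.7 kcal/mol (how far the span above reaches from its median); such a margin covers the move from one level to the other and says nothing of the error left at the second.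

Worked on this step, 3.5 kcal/mol plus 1.9 kcal/mol makes 5.4 kcal/mol; the value computed at B3LYP-D3(BJ)/def2-SVP is 4.6 kcal/mol; the difference, 0.8 kcal/mol, is inside the margin.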